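The case is a pair of reactions: the methyl member, `CN(C)C(=O)[N-:8]/[N+:7](C)=[N:9]/C.C[C:4]#[CH:1]>>CN(C)C(=O)[N:8]1[N:7](C)[N:9](C)[C:4](C)=[CH:1]1`, and the trifluoromethyl member, `CN(C)C(=O)[N-:8]/[N+:7](C)=[N:9]/C.FC(F)(F)[C:4]#[CH:1]>>CN(C)C(=O)[N:8]1[N:7](C)[N:9](C)[C:4](C(F)(F)F)=[CH:1]1`. The two reactions shown share their class: either one, taken from left to right as drawn, is a 1,3-dipolar cycloaddition of an azimine to an alkyne.

Both members have the same azimine on the left-hand side. Its three nitrogens are joined in the sequence N8, N7, N9. N8 carries the formal negative charge and a dimethylcarbamoyl group, N7 carries the formal positive charge and a methyl group, and N9, joined to N7 by a double bond, carries a methyl group of its own. The second molecule on the left-hand side is in each case a terminal alkyne, with a triple bond C4-C1 and a hydrogen on C1.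

The right-hand side of each reaction is a single molecule with a ring of five atoms: N8, N7, N9, C4 and C1. Two bonds are new there, N9-C4 and N8-C1. N9-N7 drops to a single bond, and C4-C1 is drawn as a double bond in place of the triple bond. No bond between these atoms is gone altogether, whereas the formal charges on N8 and N7 are.

The one group that is changed stands on C4: a methyl group in the methyl member, a trifluoromethyl group in the trifluoromethyl member. On the left-hand side it is bonded directly to the alkyne carbon C4. On the right-hand side it is bonded to the ring atom C4, between N9 and C1. On both sides, then, it sits on an atom whose bonds change.

Lower means further towards the negative; at 1.0 kcal/mol or less apart, two reaction energies are too close to call; a reaction energy is, for both members, the difference between the separate, relaxed molecules of the two sides, left-hand side subtracted from right-hand side; the reaction energies compared are electronic ones, from the single level B3LYP-D3(BJ)/def2-SVP; the structures of reactants and products were optimised once, in the gas phase, and both media use them. In the gas phase, -59.0 kcal/mol is computed as the reaction energy of the methyl member, -64.8 kcal/mol as that of the trifluoromethyl member, so that the trifluoromethyl member lies 5.8 kcal/mol lower. The methyl member has a reaction energy of -55.4 kcal/mol in a conductor-like polarizable continuum model of toluene, the trifluoromethyl member one of -62.3 kcal/mol; the two differ by 6.9 kcal/mol, with the trifluoromethyl member the lower. Run the trifluoromethyl member's reaction forwards and the methyl member's backwards, on paper: the energy of that exchange is the trifluoromethyl member's reaction energy less the methyl member's. From the gas phase to the conductor-like model of toluene, +3.6 kcal/mol is the shift of the methyl member's reaction energy and +2.5 kcal/mol that of the trifluoromethyl member's; the difference between the two changes by 1.1 kcal/mol, from -5.8 kcal/mol to -6.9 kcal/mol. For this class the count runs over 570 pairs, which draw on 377 reactions: this change of medium shifts a reaction energy by 3.7 kcal/mol and the difference within a pair by 0.8 kcal/mol, median sizes; in eight pairs out of ten the difference changes by at most 1.7 kcal/mol; a lower member is named in the gas phase in 447 pairs; in the conductor-like model of toluene that member stays lower in 423, gives way in none, and the call is too close in 24; this pair is part of that count. For a pair of the class that was not counted, the difference in the conductor-like model of toluene can be put equal to the one in the gas phase, a rule that is off by 1.7 kcal/mol or less eight times out of ten; of the 447 ranked pairs the ranking survives in 423; one reaction energy alone shifts by 3.7 kcal/mol in the median, at least double the 0.8 kcal/mol of a difference; the counts compare one setting with the other and give no verdict on the continuum model. Carried over unchanged, this pair's difference would be off by 1.1 kcal/mol, within the 1.7 kcal/mol allowed; and the trifluoromethyl member keeps the lower reaction energy from the gas phase to the conductor-like model of toluene.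

How often such an estimate holds was counted on some computed cases of the class; for further cases it may hold less often.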